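The bonds that have to be made and broken carry their atom labels in this drawing: `O=[CH:9][N:1](O)[CH2:7][NH2:8]>>O[N:1]=[CH2:7].O=[CH:9][NH2:8]`. A class here gathers steps in which the same bonds change; in this step a carbon-nitrogen bond forms, two carbon-nitrogen bonds break and a carbon-nitrogen single bond becomes a double bond; its fellow members are steps that start from one molecule, from a public data set, recomputed here. The sorting looks at the changing bonds and at which of them share an atom, at nothing beyond in the molecule; the members hold up to 10 non-hydrogen atoms.

The reactant `[NH2:8][CH2:7][N:1](O)[CH:9]=O` is one open-chain molecule built around N1, a nitrogen with three neighbours: the formyl carbon C9, the methylene carbon C7 and a hydroxyl oxygen. C9 carries one hydrogen and a doubly bonded oxygen. C7 carries two hydrogens and links N1 to N8, an amino nitrogen with two hydrogens of its own. The four reacting atoms lie in a chain with C9 and N8 at its two ends, C9 on N1, N1 on C7 and C7 on N8. At N8, C7-N8 breaks and the new bond N8-C9 forms, joining the two ends of that chain. At N1, N1-C9 breaks and C7-N1 rises to a double bond. At the saddle point N1, C7, N8 and C9 form a ring of four atoms. Two molecules come out of the one: formamide `[NH2:8][CH:9]=O`, in which the formyl carbon C9 now bears N8 as its amino nitrogen, and formaldehyde oxime `[CH2:7]=[N:1]O`, in which C7 is a methylene end doubly bonded to N1 and N1 bears the hydroxyl group.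

In this class one molecule passes through the saddle point; its barriers here are measured from the minimum at the reactant end of the path, at B3LYP-D3(BJ)/def2-SVP, on that level's own geometries and harmonic frequencies, the gas ideal at 1 atm, 298.15 K. The Gibbs free energy of activation is the electronic barrier plus the changes in zero-point energy and thermal enthalpy, plus the entropy term, which is minus the temperature times the change in entropy. -1.4 kcal/mol: that is the correction of this step, whose barrier is 57.0 kcal/mol in electronic energy and 55.6 kcal/mol in free energy. The class is counted over 156 steps: their median correction is -1.9 kcal/mol, and four in five of them fall between -3.6 kcal/mol and -0.6 kcal/mol; the step told here lies inside that range. Taking 1.9 kcal/mol off the electronic barrier of each of these steps gave the one in free energy to within 1.7 kcal/mol in at least four cases in five: the margin to keep. Checked on this step itself: 55.1 kcal/mol from the rule, 55.6 kcal/mol from the calculation, a distance of 0.5 kcal/mol, inside the margin.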